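The bonds to be made and broken are read from the reaction as drawn, `O=c1o[cH:9][cH:8][cH:1][cH:2]1.CO/[CH:3]=[CH:5]/C=O>>CO[C@H:3]1[C@@H:2]2C(=O)O[C@@H:9]([CH:8]=[CH:1]2)[C@@H:5]1C=O`. The step drawn here, read from left to right, is a Diels-Alder reaction of a 2-pyrone with an alkene. C2-C3 and C9-C5 are the two bonds that form, and no bond breaks. The pyrone is a six-membered ring of five carbons and one oxygen. Its ring oxygen is bonded to C9 on one side and to the lactone carbonyl carbon on the other, and that carbonyl carbon is bonded to C2. The chain C2, C1, C8, C9 carries one hydrogen on each carbon. The alkene has a methoxy group and one hydrogen on C3, and a formyl group and one hydrogen on C5, with the two groups trans across the double bond. C3, the methoxy-bearing carbon, bonds to C2, and C5, the formyl-bearing carbon, bonds to C9. C3-C5 drops to a single bond, C2-C1 drops to a single bond, C8-C9 drops to a single bond, and C1-C8 rises to a double bond. The product has a new six-membered carbon ring, C2, C3, C5, C9, C8, C1, spanned from C2 to C9 by the carbonyl carbon and the ring oxygen as a two-atom bridge. C2, C3, C5 and C9 are now four stereocentres, each bearing one hydrogen. The two barriers told here count from the separated molecules; in this class two molecules meet at the saddle point; all at B3LYP-D3(BJ)/def2-SVP, geometries and harmonic frequencies too, as ideal gases at 298.15 K and 1 atm each. A free energy of activation holds more than the electronic barrier: the changes in zero-point energy and thermal enthalpy, and the entropy change times minus the temperature. This step's barrier: 23.1 kcal/mol in electronic energy, 37.3 kcal/mol in free energy; the correction is +14.2 kcal/mol. By itself the entropy term is +13.8 kcal/mol: two molecules that moved freely are one unit at the saddle point, and that motion is now vibration. Over 180 counted steps of the class: a median correction of +15.5 kcal/mol, +14.8 kcal/mol to +16.3 kcal/mol for four in five; this step's correction lies under that range. With 15.5 kcal/mol added, the electronic barrier met the barrier in free energy within 0.8 kcal/mol in at least four of five counted steps; the same serves for a further step of the class. On this step the rule predicts 38.6 kcal/mol, the calculation finds 37.3 kcal/mol, 1.3 kcal/mol away, outside the margin.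

How often such an estimate holds was counted on some computed cases of the class; for further cases it may hold less often.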